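Which groups sit on and next to the reacting atoms? In `CO[C:7](N)([C-:8]=[NH2+:4])[C:3](N)=O>>CO/[C:7](N)=[C:8](/[C:3](N)=O)[NH2:4]`, C7 carries a methoxy group and an amino group and is bonded to C8 and to C3, the carbonyl carbon of an amide group. C8 has no hydrogen, bears a formal negative charge and is joined by a double bond to N4, which bears two hydrogens and a formal positive charge. A carbon-carbon bond forms, a carbon-carbon bond breaks, a carbon-carbon single bond becomes a double bond and a carbon-nitrogen double bond becomes a single bond: this step and the other members of its class, steps that start from one molecule, taken from a public data set and computed anew, share this pattern of bonds. Of a structure only the changing bonds, and which of them have an atom in common, decide on membership; 10 non-hydrogen atoms is the largest member's size.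

Which bonds change, and between which atoms? C3 is the atom that changes its partner: C3-C7 breaks and C8-C3 forms, which carries the amide group from C7 over to C8. Between the two carbons that exchange it, C8-C7 rises to a double bond. On the other side of C8, C8-N4 drops to a single bond.

What shape do the reacting atoms take at the saddle point? There, C3, C7 and C8 form a three-membered ring, and N4 lies outside that ring.

What does the product hold that is new? As drawn, it has no formal charge on any atom. C7 now bears only the methoxy and amino groups beside its double bond, while C8 bears the amide group and N4, now an amino group.

Electronic energies in the gas phase, barriers from the minimum at the reactant end of the path; both levels on geometries from B3LYP-D3(BJ)/def2-SVP.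

From M06-2X/def2-TZVP to ωB97M-V/def2-TZVP this step's barrier goes from 22.2 kcal/mol to 23.8 kcal/mol: by +1.6 kcal/mol. In its class, 137 steps computed alike, the same change comes to +2.1 kcal/mol in the median and to between +1.2 kcal/mol and +2.8 kcal/mol in eight of ten: this step lies inside that span. What to allow for on a next step of this class computed alike: 0.9 kcal/mol around the barrier at M06-2X/def2-TZVP with the class's median added, as in eight of ten or more of these steps. Taken as it is, this step's barrier at M06-2X/def2-TZVP misses the one at ωB97M-V/def2-TZVP by 1.6 kcal/mol; adding the median gives 24.3 kcal/mol and leaves 0.5 kcal/mol: within the allowance. The 137 steps counted include this step.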